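`N#CC[N:4]=[N+:6]=[N-:5].N#CC[C:9]1=[CH:8]CCCC1`

Start with the ring of five atoms in which the bonds change at the transition state. Three of its atoms are nitrogens, N4, N6 and N5, and they come from `N#CC[N:4]=[N+:6]=[N-:5]`. The other two are carbons, C9 and C8, and they come from `N#CC[C:9]1=[CH:8]CCCC1`. What do you see on these atoms? N4 carries a cyanomethyl group, N5 is the terminal nitrogen, and N6 stands between them. C9 carries a cyanomethyl group as well, C8 carries a hydrogen, and the two share a double bond inside a six-membered carbon ring.

How can these two molecules join? Two new bonds must form, and each end of the nitrogen chain takes one alkene carbon. That leaves two possible pairings. The reaction drawn as `N#CC[N:4]=[N+:6]=[N-:5].N#CC[C:9]1=[CH:8]CCCC1>>N#CC[N:4]1[N:6]=[N:5][C@@H:8]2CCCC[C@:9]12CC#N` forms N4-C9 and N5-C8, and we call it the cyanomethyl-bearing carbon at substituted nitrogen path. The reaction drawn as `N#CC[N:4]=[N+:6]=[N-:5].N#CC[C:9]1=[CH:8]CCCC1>>N#CC[N:4]1[N:6]=[N:5][C@:9]2(CC#N)CCCC[C@H:8]12` forms N4-C8 and N5-C9, and we call it the cyanomethyl-bearing carbon at terminal nitrogen path. In each product, N4-N6 and C8-C9 drop to a single bond. Now look at where the two cyanomethyl groups end up. With the N4-C9 pairing they stand on neighbouring atoms of the new ring. With the N4-C8 pairing, C8 lies between their two atoms.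

So you have three open questions. How far have the new bonds come at each transition state? Which pairing has the lower barrier, and by how much? And how do the two products compare?

You need one definition for the next step: by bond order is meant the Wiberg bond order in the IAO basis, at B3LYP-D3(BJ)/def2-SVP. Take the pairing of N4 with C9. N4-C9 has covered 33% of the way to its product bond order at the transition state of the cyanomethyl-bearing carbon at substituted nitrogen path, and N5-C8 has covered 42% of the way to its product bond order. What of the pair? The two forming bonds have made 37% of their change in bond order on average. How evenly do the two bonds move? The saddle point has a synchronicity of 0.87 at the transition state of the cyanomethyl-bearing carbon at substituted nitrogen path.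

Now turn to the other pairing, N4 with C8. N4-C8 has covered 33% of the way to its product bond order at the transition state of the cyanomethyl-bearing carbon at terminal nitrogen path, and N5-C9 has covered 39% of the way to its product bond order. Again, what of the pair? The two forming bonds have made 36% of their change in bond order on average. And how evenly do they move here? This saddle point has a synchronicity of 0.92 at the transition state of the cyanomethyl-bearing carbon at terminal nitrogen path.

Now we come to the energies, and here is the convention: the level is ωB97M-V/def2-TZVP//B3LYP-D3(BJ)/def2-SVP in the gas phase, the energies are given in electronic energy and a barrier is counted from the separated molecules, unless something else is named. How high is each barrier? From the cyanomethyl-bearing carbon at substituted nitrogen path to the cyanomethyl-bearing carbon at terminal nitrogen path the barrier in electronic energy above the separated molecules at ωB97M-V/def2-TZVP//B3LYP-D3(BJ)/def2-SVP in the gas phase goes up by 2.3 kcal/mol, from 17.8 kcal/mol to 20.1 kcal/mol. That gives you the verdict on the fork: the cyanomethyl-bearing carbon at substituted nitrogen path is favoured over the cyanomethyl-bearing carbon at terminal nitrogen path, of the paths computed.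

What about the products? The reaction energy in electronic energy between the separate, relaxed molecules of the two sides at ωB97M-V/def2-TZVP//B3LYP-D3(BJ)/def2-SVP in the gas phase on the cyanomethyl-bearing carbon at terminal nitrogen path, -33.6 kcal/mol, is lower than that on the cyanomethyl-bearing carbon at substituted nitrogen path, -32.1 kcal/mol.

Back to the two transition states, and one question at a time. How do the forming bonds compare? The mean share of their change in bond order that the two forming bonds have made at the transition state of the cyanomethyl-bearing carbon at substituted nitrogen path, 37%, and that at the transition state of the cyanomethyl-bearing carbon at terminal nitrogen path, 36%, are about the same. Where on the path do the two saddle points stand? The transition state is early in both paths.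

Finish by setting the two barriers side by side again: the barrier in electronic energy above the separated molecules at B3LYP-D3(BJ)/def2-SVP in the gas phase on the cyanomethyl-bearing carbon at terminal nitrogen path, 13.1 kcal/mol, is higher than that on the cyanomethyl-bearing carbon at substituted nitrogen path, 10.6 kcal/mol.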